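The forecaster saw the drawn structures, the bonds that change, the level and the medium, and it saw no number of the calculation. The step as drawn is `C[SiH:4](C)[C:6](C1OCCO1)=[O:5]>>C[SiH:4](C)[O:5][C:6]C1OCCO1`. As drawn, from left to right, this step is a 1,2-shift of silicon from carbon to oxygen in an acylsilane. On the left, Si4 carries two methyl groups and one hydrogen and is bonded to C6. C6 is double-bonded to O5 and also bears a ring carbon. The ring holds five atoms, two of them oxygen. On the right, Si4 is bonded to O5, and C6 has two neighbours, O5 and that ring carbon. Si4-O5 forms and Si4-C6 breaks.

The forecaster pictured silicon crossing the carbon-oxygen bond in a bridge, partly bonded to C6 and O5 at once. The forecaster reasoned that a large, polarizable silicon could expand its coordination in such a bridge. It argued that the affinity of silicon for oxygen would make the product reachable, and that a carbene would still lie above the acylsilane. The siloxy group on C6 should lower the product and the transition state somewhat, and the ring and the methyl groups should have small effects. The forecaster concluded with one figure for the barrier. It reasoned that an uphill product would make the transition state resemble it, but that the bridge would stretch both partial bonds at once. The forecaster expected a clear lengthening of the breaking bond and a forming bond still longer than a full single bond. Both distances should sit near the midpoint of their changes, and the forecaster concluded that the transition state would be central.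

What follows is electronic energy with zero-point energy at ωB97M-V/def2-TZVP on geometries from B3LYP-D3(BJ)/def2-SVP in the gas phase wherever nothing else is named, with each barrier counted from the reactant at its lowest located minimum. For the step as a whole the calculation gives a 26.0 kcal/mol reaction energy in electronic energy with zero-point energy between the separate, relaxed molecules of the two sides at ωB97M-V/def2-TZVP//B3LYP-D3(BJ)/def2-SVP in the gas phase. The saddle point between the two sides has a single imaginary frequency of 209i cm-1. The climb to it comes out as a 32.1 kcal/mol barrier in electronic energy with zero-point energy above the reactant at its lowest located minimum at ωB97M-V/def2-TZVP//B3LYP-D3(BJ)/def2-SVP in the gas phase. The blind forecast of 28.0 kcal/mol for the barrier in electronic energy with zero-point energy above the reactant at its lowest located minimum at ωB97M-V/def2-TZVP//B3LYP-D3(BJ)/def2-SVP in the gas phase lies 4.1 kcal/mol under the calculated value.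

The carbon side of the migration runs from Si4-C6 at 1.94 Å at the reactant end of the path to Si4-C6 at 2.06 Å at the transition state. The forecast of 2.30 Å for Si4-C6 is 0.24 Å longer than the calculated value. On the oxygen side the optimised saddle point has Si4-O5 at 1.87 Å, against Si4-O5 at 1.75 Å at the product end of the path. The blind forecast of 1.92 Å for Si4-O5 at the transition state is 0.05 Å longer than the calculated value and counts as a hit.

By bond order is meant the Wiberg bond order in the IAO basis, by charge the IAO charge, at B3LYP-D3(BJ)/def2-SVP. Charge on the migrating atom runs from a charge of 0.88 e on Si4 at the reactant end of the path to a charge of 1.10 e on Si4 at the transition state. The oxygen runs from a charge of -0.36 e on O5 at the reactant end of the path to a charge of -0.45 e on O5 at the transition state, and the carbon from a charge of 0.13 e on C6 at the reactant end of the path to a charge of 0.01 e on C6 at the transition state. Along the path the bonds change in one stage. The saddle point carries Si4-O5 with a bond order of 0.41 at the transition state, Si4-C6 with a bond order of 0.48 and C6-O5 with a bond order of 1.62. Si4-O5 has made 59% of its change in bond order, and Si4-C6 has made 45% of its change in bond order. On average the two forming and breaking bonds stand at 52% of their change in bond order. The blind forecast that the transition state would be central holds: the transition state is central.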